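Let us start at the board with what is drawn. On the left panel we have `C[C:1](N)=[O:8].N[N:6](N)[CH3:2]>>C[C:1](N)([O:8][CH3:2])[N:6](N)N`, and on the right panel `N[CH:4]=[O:12].NC(N)[CH3:5]>>NC(N)[CH2:5][CH:4](N)[OH:12]`. We read them in that order and call them the first reaction and the second reaction. Every structure on the board is drawn uncharged, and every drawn molecule is an open chain.

Take the first reaction and begin with what goes in. On the left of its arrow we have `C[C:1](N)=[O:8]`: C1 is a carbonyl carbon with a methyl group and an amino group on it, and O8 is its oxygen. Beside it stands `N[N:6](N)[CH3:2]`: N6 is a nitrogen carrying two amino groups and the methyl group whose carbon we label C2.

Now we follow that methyl group. C2-N6 breaks, and C2-O8 forms: the carbon C2 leaves the nitrogen and ends on the oxygen. N6-C1 forms, which puts the nitrogen on the carbonyl carbon. C1-O8 drops to a single bond. The product is `C[C:1](N)([O:8][CH3:2])[N:6](N)N`. On the right of the arrow we find a methoxy group on C1, with O8 as its oxygen. C1 now carries four single bonds: to its methyl group, its amino group, O8 and N6. N6 begins with three single bonds, to C2 and its two amino nitrogens, and ends with three single bonds, to C1 and the same two amino nitrogens.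

Where are the hydrogens in all of this? They sit in the methyl groups and the amino groups, and every bond to hydrogen stands on the right of the arrow just as on the left. In the optimised saddle point the reacting atoms form a ring of four atoms: C1, O8, C2 and N6. Those four labels carry the whole change on the left panel.

Each barrier is counted from the separated molecules; all stand at ωB97M-V/def2-TZVP on geometries from B3LYP-D3(BJ)/def2-SVP in the gas phase. A frequency calculation at B3LYP-D3(BJ)/def2-SVP gives the zero-point and thermal terms; the temperature is 298.15 K. For the first reaction, in kcal/mol: 76.9 in electronic energy, 77.5 with zero-point energy, 76.6 as an enthalpy, 91.2 as a free energy (harmonic, 1 atm), 88.9 as a free energy (low modes after Grimme, 1 M).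

On the right panel the second reaction opens with `N[CH:4]=[O:12]`: C4 is a carbonyl carbon bonded to the oxygen O12, and it carries an amino group and a hydrogen. Beside it stands `NC(N)[CH3:5]`: one carbon bears two amino groups and a hydrogen, and next to it lies the methyl carbon C5, with one of its hydrogens named H5.

Here a hydrogen travels. C5-H5 breaks, and O12-H5 forms: H5 leaves the carbon and ends on the oxygen. C4-C5 forms, and the methyl carbon becomes a methylene that links C4 to the carbon with the amino groups. C4-O12 drops to a single bond. The product is `NC(N)[CH2:5][CH:4](N)[OH:12]`. On the right of the arrow we find a hydroxy group on C4, made of O12 and H5, and a new carbon-carbon bond. C4 keeps its amino group and its own hydrogen. O12 starts with a double bond to C4 and ends with single bonds to C4 and the former H5. At the saddle point the reacting atoms again form a ring of four atoms: C4, C5, H5 and O12. On the right panel, H5 is one of the ring's members.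

The barrier of the second reaction, kind by kind, in kcal/mol: 78.2 (electronic energy), 76.7 (with zero-point energy), 75.9 (enthalpy), 88.8 (free energy, harmonic, 1 atm), 87.0 (free energy, low modes after Grimme, 1 M). From 1 atm to 1 M both free-energy barriers fall by 1.9 kcal/mol at 298.15 K (RT ln 24.46): in each reaction two molecules become one saddle point. Apart from the standard state, the last step moves the first reaction's barrier by -0.4 and the second's by +0.1 kcal/mol: the low modes' treatment after Grimme.

Look across the two panels again. Each drawing starts from a carbonyl carbon that bears an amino group, and each of these carbons ends with four single bonds. Each carbonyl oxygen takes up a new bond. The drawings part in what travels to that oxygen: a methyl carbon in the first reaction, a hydrogen in the second reaction. They part in the atom that reaches the carbonyl carbon as well: a nitrogen in the first reaction, a carbon in the second reaction. The group beside the amino group differs too, a methyl group in the first reaction and a hydrogen in the second reaction, and the substituents elsewhere differ throughout.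

Reading across the board, in the second reaction a hydrogen is among the atoms whose bonds form or break, in the first reaction none is; both start from two molecules and end as one; the two are paired because their electronic barriers lie within 5.0 kcal/mol, their heavy atoms within three, they share no molecule and are not of one class.

In electronic energy the second reaction's barrier is the higher by 1.3 kcal/mol; in free energy (low modes after Grimme, 1 M) the first reaction's is, by 1.9 kcal/mol: the order has turned round. Step by step, the first reaction's barrier less the second's changes by +2.1 with zero-point energy, by -0.1 on the way to enthalpy, by +1.7 on the way to free energy and by -0.5 kcal/mol in the last step; a plus raises the first reaction's barrier against the second's. Of the four steps zero-point energy moves the gap most; among pairs of this kind (a hydrogen at the changing bonds in one reaction alone; both from two molecules to one) chosen as this one is, computed alike, in which one step leads at all, it is that step in 57 of every 100. Adding zero-point energy moves the second reaction's barrier by -1.5 and the first reaction's by +0.6 kcal/mol: the second reaction's step is the lower.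

The bond C5-H5 sits in the methyl group of the second reaction, on the carbon beside the one bearing the amino groups. Before anything changes the first reaction has twelve bonds to hydrogen as drawn, the second eleven. The first reaction has twelve modes above 2,500 cm-1 in the two separate molecules and twelve at the saddle point; the second has eleven and ten; in both the first count equals the number of bonds to hydrogen atoms; in the second reaction one bond to hydrogen breaks, C5-H5, and one such mode is missing at the saddle point; in the first reaction none breaks and none is missing. Of the two zero-point steps the modes above 2,500 cm-1 give +0.7 in the first reaction and -5.0 kcal/mol in the second, the lower in the second reaction; all other modes together give -0.1 in the first and +3.5 kcal/mol in the second. The zero-point step is the lower where a hydrogen is among the atoms whose bonds form or break, as in 67 of 100 pairs of this kind; here every pair of the kind is counted, whichever step leads, and only the two zero-point steps are compared. The modes above 2,500 cm-1 are the stretches of the bonds to hydrogen; in the second reaction the hydrogen whose bond breaks has no such stretch at the saddle point, and that stretch's zero-point energy comes off the barrier; the modes above 2,500 cm-1 put 5.7 kcal/mol between the two zero-point steps, and all other modes together close 3.6 kcal/mol of that gap again.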